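`CC(C)/[CH:3]=[S+:1]/[O-:7].C[C:8](C(F)(F)F)=[CH2:9]`

An isopropyl group on C3 and, at the other reacting carbon, a methyl and a trifluoromethyl group on C8 are the substituents that stand out in `CC(C)/[CH:3]=[S+:1]/[O-:7].C[C:8](C(F)(F)F)=[CH2:9]>>CC(C)[C@@H:3]1[S:1][O:7][C@@:8](C)(C(F)(F)F)[CH2:9]1`. The step drawn here, read from left to right, is a 1,3-dipolar cycloaddition of a sulfine (a thiocarbonyl oxide) to an alkene. The sulfine `CC(C)/[CH:3]=[S+:1]/[O-:7]` is a chain of three atoms, C3, S1 and O7, drawn with a double bond between C3 and S1, a formal positive charge on S1 and a formal negative charge on O7. Besides the isopropyl group, C3 carries one hydrogen. S1 is bonded to C3 and O7 and carries no substituent of its own. The alkene `[CH2:9]=[C:8](C)C(F)(F)F` has two unlike ends: C9 is a terminal methylene with two hydrogens, whereas C8 carries no hydrogen and has the methyl and trifluoromethyl groups as its substituents. In the drawn connectivity the methylene end C9 joins the carbon end of the sulfine, and the substituted end C8 joins the oxygen end. Two bonds form: C3-C9 and O7-C8. The C3-S1 bond drops to a single bond, and the C9-C8 bond drops to a single bond. No hydrogen moves and no atom leaves. At the saddle point the reacting atoms form a ring of five atoms, and the transition state is endo. Endo and exo go by the alkene's methyl group here, and not by its trifluoromethyl group. The product `CC(C)[C@H:3]1[CH2:9][C@:8](C)(C(F)(F)F)[O:7][S:1]1` is a neutral five-membered ring of sulfur, oxygen and three carbons, in which C3 now bears its isopropyl group, its hydrogen, S1 and C9, and C8 bears its methyl and trifluoromethyl groups, O7 and C9. Both barriers are electronic energies in the gas phase, counted from the separated molecules, on geometries from B3LYP-D3(BJ)/def2-SVP. Between B3LYP-D3(BJ)/def2-SVP and B3LYP-D3(BJ)/def2-TZVP this step's barrier moves by +9.4 kcal/mol: from 6.9 kcal/mol to 16.3 kcal/mol. Among the 423 steps of its class computed alike the median move is +9.3 kcal/mol; between +7.8 kcal/mol and +11.0 kcal/mol lie eight of ten: this step lies inside that span. Add the class's median to a barrier at B3LYP-D3(BJ)/def2-SVP: in eight of ten or more of these steps the sum lay within 1.7 kcal/mol of the barrier at B3LYP-D3(BJ)/def2-TZVP; on a next step of the class allow for as much. On this step itself 6.9 kcal/mol with the median added gives 16.2 kcal/mol, 0.1 kcal/mol from the 16.3 kcal/mol at B3LYP-D3(BJ)/def2-TZVP: within that allowance.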